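`C=C[C:9]1([C:3]#N)[NH:7][CH:2]1N`

Start with the bonds, and take them one by one. C2-C3 forms. C9-C3 breaks. C2-N7 breaks. That is the whole list of bonds made and lost, so let us see what it means in the molecule.

The reactant is `C=C[C:9]1([C:3]#N)[NH:7][CH:2]1N`. Look at the small ring: C9, N7 and C2, three atoms as drawn. C9 carries a vinyl group and the cyano group whose carbon is C3; C2 carries an amino group and a hydrogen. What happens to the cyano group? It leaves C9 and arrives at C2, the neighbouring carbon. What happens to the small ring? Its link between C2 and N7 is given up, so the ring opens. N7 stays on C9, and C9-N7 rises to a double bond. You end with the open-chain imine `[H]/[N:7]=[C:9](/C=C)[CH:2](N)[C:3]#N`, with the amino group and the cyano group now both on C2.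

Which atoms take part at the saddle point? C2, C3, C9 and N7, and there the reacting atoms form a ring of four atoms.

Now the questions for today. How high is the climb to that saddle point? And how does the number differ when the same saddle point and the same minima on both sides are evaluated at other levels? You need a convention before any energy: what follows is electronic energy at B3LYP-D3(BJ)/def2-SVP in the gas phase wherever nothing else is named, with each barrier counted from the minimum at the reactant end of the path. The geometry's own level yields a barrier of 55.0 kcal/mol in electronic energy above the minimum at the reactant end of the path at B3LYP-D3(BJ)/def2-SVP in the gas phase. For the whole step you find a reaction energy in electronic energy between the minima at the two ends of the path at B3LYP-D3(BJ)/def2-SVP in the gas phase that comes to -11.9 kcal/mol.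

Take the nearest relative by name next. There you get a barrier of 56.3 kcal/mol in electronic energy above the minimum at the reactant end of the path at B3LYP/def2-SVP//B3LYP-D3(BJ)/def2-SVP in the gas phase. As for the shift, going from B3LYP-D3(BJ)/def2-SVP to B3LYP/def2-SVP//B3LYP-D3(BJ)/def2-SVP, in electronic energy in the gas phase, raises the barrier, counted from the minimum at the reactant end of the path, by 1.3 kcal/mol.

What about the next level, with the other basis set? It returns a barrier of 60.3 kcal/mol in electronic energy above the minimum at the reactant end of the path at M06-2X/def2-TZVP//B3LYP-D3(BJ)/def2-SVP in the gas phase. Against the geometry's own level, going from B3LYP-D3(BJ)/def2-SVP to M06-2X/def2-TZVP//B3LYP-D3(BJ)/def2-SVP, in electronic energy in the gas phase, raises the barrier, counted from the minimum at the reactant end of the path, by 5.3 kcal/mol.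

One level remains. The single points there come to a barrier of 57.7 kcal/mol in electronic energy above the minimum at the reactant end of the path at ωB97M-V/def2-TZVP//B3LYP-D3(BJ)/def2-SVP in the gas phase. For the shift, going from B3LYP-D3(BJ)/def2-SVP to ωB97M-V/def2-TZVP//B3LYP-D3(BJ)/def2-SVP, in electronic energy in the gas phase, raises the barrier, counted from the minimum at the reactant end of the path, by 2.6 kcal/mol.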